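This case is best read from the drawn structures, beginning with the groups around the reacting atoms. In `[O:4]=[C:10]=[CH:3][C:7](=[O:1])c1ccoc1` a furan ring sits on the carbonyl carbon C7, which bears the oxygen O1. C7 is also bonded to C3, and C3 carries the ketene unit of C10 and O4. In `[O:9]=[CH:8]C(F)(F)F` a trifluoromethyl group sits on the aldehyde carbon C8, which is double-bonded to O9. The change as drawn is `c1cc([C:7]([CH:3]=[C:10]=[O:4])=[O:1])co1.FC(F)(F)[CH:8]=[O:9]>>FC(F)(F)[C@H:8]1[O:1][C:7](c2ccoc2)=[CH:3][C:10](=[O:4])[O:9]1`. The product `[O:4]=[C:10]1[CH:3]=[C:7](c2ccoc2)[O:1][C@H:8](C(F)(F)F)[O:9]1` contains a six-membered ring with two ring oxygens, and the furan ring stays on it as a substituent. Two bonds form, O1-C8 and C10-O9. Meanwhile C7-C3 rises to a double bond, and O1-C7, C3-C10 and C8-O9 each drop to a single bond. As drawn, from left to right, this step is a [4+2] cycloaddition of an alpha-oxoketene with a carbonyl compound to a 1,3-dioxin-4-one.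

The forecaster reasoned that the ketene carbon C10 was strongly electrophilic and that the lone pair of O9 would attack it first. Closure of O1 onto C8 should then follow, with the trifluoromethyl group making C8 very electrophilic. The forecaster argued that the furyl group on C7 would keep the barrier low, while the trifluoromethyl group would weaken O9 as a nucleophile. The forecaster concluded that a strongly exothermic step led by this attack would pass an early transition state, and that the path would run in a single stage.

What follows is electronic energy at B3LYP-D3(BJ)/def2-SVP in the gas phase wherever nothing else is named, with each barrier counted from the complex of the two partners. Throughout, by bond order is meant the Wiberg bond order in the IAO basis. The bonds to watch are O1-C8 and C10-O9, and at 3% of the stretch of the path in which the bonds change the electronic energy at B3LYP-D3(BJ)/def2-SVP in the gas phase is 1.7 kcal/mol above the complex of the two partners, with O1-C8 at 2.24 Å (bond order 0.12), C10-O9 at 2.53 Å (0.04).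

Where on the path does the transition state stand? The transition state lies at 41% of the stretch of the path in which the bonds change. The blind forecast that the transition state would be early holds: the two forming bonds have made 22% of their change in bond order at the transition state, on average: by that measure (under 40% early, over 60% late) it is early; where it lies on the way, in per cent of the stretch, is another measure.

How high is the barrier? The calculation gives a barrier in electronic energy above the complex of the two partners at ωB97M-V/def2-TZVP//B3LYP-D3(BJ)/def2-SVP in the gas phase that comes to 6.6 kcal/mol. Beside that figure stands a barrier in electronic energy above the complex of the two partners at B3LYP-D3(BJ)/def2-SVP in the gas phase that comes to 3.4 kcal/mol. The blind forecast of 13.0 kcal/mol for the barrier in electronic energy above the complex of the two partners at B3LYP-D3(BJ)/def2-SVP in the gas phase came out 9.6 kcal/mol too high.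

Do C10-O9 and O1-C8 change together or one after the other? The blind forecast that C10-O9 would change before O1-C8 along the path is one that the numbers lean against: near the start of the stretch they put O1-C8 ahead, though not by enough on every measure for a firm call.

Turning once more to O1-C8 and C10-O9, at 97% of the stretch of the path in which the bonds change the electronic energy at B3LYP-D3(BJ)/def2-SVP in the gas phase is 20.8 kcal/mol below the complex of the two partners, with O1-C8 at 1.46 Å (bond order 0.89), C10-O9 at 1.45 Å (0.87). The point at 97% of that stretch is not the path's end: its energy stands 6.5 kcal/mol above the minimum at the product end of the path. The step has a -27.3 kcal/mol reaction energy in electronic energy between the minima at the two ends of the path at B3LYP-D3(BJ)/def2-SVP in the gas phase.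

How many stages does the path have? The blind forecast that the path would run in one stage holds: along the path the bonds change in one stage.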